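`C=[CH:5][CH:6]=[C:1]=O`

The ring in which the bonds change at the saddle point has four atoms, H5, C5, C6 and C1, in the step `C=[CH:5][CH:6]=[C:1]=O>>C=[C:5]=[CH:6][CH:1]=O`. On the reactant side H5 is bonded to C5, which carries the methylene end by a double bond and is joined to C6 by a single bond. C6 is double-bonded to C1, and C1 is double-bonded to oxygen. On the product side the former H5 is bonded to C1. C5 and C1 share the neighbour C6 and have no bond to each other, so the hydrogen travels between two carbons with C6 between them. The C5-H5 bond breaks and C1-H5 forms. C6-C5 rises to a double bond, and C6-C1 drops to a single bond.

The saddle point and the minima on both sides were optimised at B3LYP-D3(BJ)/def2-SVP in the gas phase. Each other level discussed here is a single point on those structures. A barrier for this step is thus always a barrier at some level, and the discussion can speak for this one saddle point alone. How high is the barrier at the level of the geometry? What do the other levels give? What separates the two ends of the path at each level? And how far does each single point stand from the geometry's own level?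

For the energies that follow, barriers are counted from the minimum at the reactant end of the path; unless something else is named they are given in electronic energy, in the gas phase, at B3LYP-D3(BJ)/def2-SVP. The geometry's own level yields a 67.0 kcal/mol barrier in electronic energy above the minimum at the reactant end of the path at B3LYP-D3(BJ)/def2-SVP in the gas phase. The first single point gives a 67.0 kcal/mol barrier in electronic energy above the minimum at the reactant end of the path at B3LYP/def2-SVP//B3LYP-D3(BJ)/def2-SVP in the gas phase. The second comes to a 71.6 kcal/mol barrier in electronic energy above the minimum at the reactant end of the path at M06-2X/def2-TZVP//B3LYP-D3(BJ)/def2-SVP in the gas phase. The third arrives at a 70.4 kcal/mol barrier in electronic energy above the minimum at the reactant end of the path at ωB97M-V/def2-TZVP//B3LYP-D3(BJ)/def2-SVP in the gas phase.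

Now the two ends of the path. The geometry's own level yields a reaction energy of 12.1 kcal/mol in electronic energy between the minima at the two ends of the path at B3LYP-D3(BJ)/def2-SVP in the gas phase. The first single point gives a reaction energy of 11.9 kcal/mol in electronic energy between the minima at the two ends of the path at B3LYP/def2-SVP//B3LYP-D3(BJ)/def2-SVP in the gas phase. The second comes to a reaction energy of 11.9 kcal/mol in electronic energy between the minima at the two ends of the path at M06-2X/def2-TZVP//B3LYP-D3(BJ)/def2-SVP in the gas phase. The third arrives at a reaction energy of 11.6 kcal/mol in electronic energy between the minima at the two ends of the path at ωB97M-V/def2-TZVP//B3LYP-D3(BJ)/def2-SVP in the gas phase.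

The shifts of the barrier remain, taken in the order used above. For the first single point, in electronic energy in the gas phase, the change from B3LYP-D3(BJ)/def2-SVP to B3LYP/def2-SVP//B3LYP-D3(BJ)/def2-SVP moves the barrier, counted from the minimum at the reactant end of the path, by 0.0 kcal/mol, which counts as about the same. Turning to the second, in electronic energy in the gas phase, the change from B3LYP-D3(BJ)/def2-SVP to M06-2X/def2-TZVP//B3LYP-D3(BJ)/def2-SVP raises the barrier, counted from the minimum at the reactant end of the path, by 4.6 kcal/mol. For the third, in electronic energy in the gas phase, the change from B3LYP-D3(BJ)/def2-SVP to ωB97M-V/def2-TZVP//B3LYP-D3(BJ)/def2-SVP raises the barrier, counted from the minimum at the reactant end of the path, by 3.4 kcal/mol.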